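`COc1ccc(/[C:5](C)=[S+:9]/[O-:7])cc1.FC(F)(F)[C:4]#[CH:8]>>COc1ccc([C@:5]2(C)[S:9][O:7][C:4](C(F)(F)F)=[CH:8]2)cc1`

`C/[C:5](C1CCCC1)=[S+:9]\[O-:7].FC(F)(F)[C:4]#[CH:8]>>C[C@:5]1(C2CCCC2)[S:9][O:7][C:4](C(F)(F)F)=[CH:8]1`

The two reactions shown share their class: either one, taken from left to right as drawn, is a 1,3-dipolar cycloaddition of a sulfine (a thiocarbonyl oxide) to an alkyne.

The 4-methoxyphenyl member and the cyclopentyl member share the alkyne, with a trifluoromethyl group on C4 and a hydrogen on C8. They also share the core of the sulfine: C5 is doubly bonded to S9, S9 carries a positive charge and is joined to O7, O7 carries a negative charge, and a methyl group stands on C5. The left-hand side of each reaction is these two separate molecules. The right-hand side of each is one molecule, a five-membered ring that runs C5, S9, O7, C4, C8 and back to C5. Two bonds form in both reactions, C5-C8 and O7-C4. C5-S9 drops to a single bond. C8-C4 drops to a double bond. The formal charges on S9 and O7 are gone from the right-hand side. C5 has three neighbours on the left-hand side and four on the right-hand side. The one group that changes is the second substituent on C5. In the 4-methoxyphenyl member it is a benzene ring, bound to C5 through a ring carbon, with a methoxy group on the ring position opposite that carbon. In the cyclopentyl member it is a saturated five-membered carbon ring, also bound to C5 through a ring carbon. On both sides of both reactions this group stands directly on C5, an atom whose bonds change.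

The same structures, those optimised in the gas phase, are used in both media; which member has the lower, that is the more negative, reaction energy is said only for differences above 1.0 kcal/mol; the reaction energies compared are electronic ones, from the single level B3LYP-D3(BJ)/def2-SVP; right-hand side less left-hand side, taken between the separate, relaxed molecules of the two sides: that is either member's reaction energy.

The reaction energies in the gas phase are -60.1 kcal/mol (the 4-methoxyphenyl member) and -65.9 kcal/mol (the cyclopentyl member); the difference comes to 5.8 kcal/mol, and the lower value belongs to the cyclopentyl member.

For the reaction energy in a conductor-like polarizable continuum model of toluene the calculation returns -57.6 kcal/mol for the 4-methoxyphenyl member and -63.3 kcal/mol for the cyclopentyl member: the cyclopentyl member is lower in reaction energy by 5.7 kcal/mol.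

The difference, the cyclopentyl member's reaction energy less the 4-methoxyphenyl member's, is what a formal exchange would cost or give: the cyclopentyl member's reaction forwards together with the 4-methoxyphenyl member's backwards.

On going from the gas phase to the conductor-like model of toluene the reaction energy of the 4-methoxyphenyl member shifts by +2.5 kcal/mol, the one of the cyclopentyl member by +2.6 kcal/mol; that takes the difference from -5.8 kcal/mol to -5.7 kcal/mol: a change of 0.1 kcal/mol.

In this class, where 566 pairs of 461 reactions are counted, by size, reaction energies shift by 2.5 kcal/mol in the median and differences change by 0.3 kcal/mol; eight in ten differences change by no more than 0.5 kcal/mol; ranking is possible in the gas phase for 435 pairs: in the conductor-like model of toluene the ranking comes out the same in 422, opposite in none, too close to call in 13; that count includes this pair.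

If a further pair from the class is to be judged, the difference in the gas phase serves as the estimate in the conductor-like model of toluene, to within 0.5 kcal/mol eight times out of ten; the lower member stays the lower in 422 of 435 pairs that can be ranked; for a single reaction energy the median shift is 2.5 kcal/mol, two times the difference's 0.3 kcal/mol or more; the accuracy of the continuum model is not what these counts test.

The rule, applied to this pair, misses by 0.1 kcal/mol, within the 0.5 kcal/mol allowed; in the gas phase as in the conductor-like model of toluene, the lower reaction energy belongs to the cyclopentyl member.

How often such an estimate holds was counted on some computed cases of the class; for further cases it may hold less often.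

Oxidised sulfur needs a larger basis than def2-SVP. The gas-phase reaction energies are better taken from ωB97M-V/def2-TZVP, which on the same geometries gives -51.5 kcal/mol for the 4-methoxyphenyl member and -54.9 kcal/mol for the cyclopentyl member.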